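`C/[C:9](O)=[C:4](/N)[CH:3]=O`

Start with the ring of reacting atoms at the saddle point: four atoms, C3, H3, C4 and C9, in the reaction `C/[C:9](O)=[C:4](/N)[CH:3]=O>>C[C@:9]1(O)[C:3](=O)[C@H:4]1N`. In this step a carbon-carbon bond forms, a carbon-hydrogen bond forms, a carbon-hydrogen bond breaks and a carbon-carbon double bond becomes a single bond; the steps of its class, steps that start from one molecule, taken from a public data set and computed anew, all share this pattern of bonds between the same elements. The sorting looks at the changing bonds and at which of them share an atom, at nothing beyond in the molecule; the members hold up to 9 non-hydrogen atoms.

Note to self, read the drawing carefully. The reactant is a neutral, open-chain molecule of four carbons, an aldehyde and an enol at once. C3 is the aldehyde carbon: it carries the doubly bonded oxygen and H3, and a single bond joins it to C4. C4 bears an amino group and is doubly bonded to C9. C9 bears a methyl group and a hydroxyl group. C3 and C9 are both joined to C4, and the reactant has no bond between them.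

Now the changes. H3 changes carbons: C3-H3 breaks and C4-H3 forms. C9-C3 forms as well, a new bond between the aldehyde carbon and the other end of the double bond. C9-C4 drops to a single bond. Two bonds form and one breaks in the drawing, and neither side carries a formal charge.

The product is a cyclopropanone, a three-membered ring of C3, C4 and C9. C3 is now a ketone carbon bonded to both other ring carbons, C4 bears the amino group and the former H3, and C9 bears the methyl and hydroxyl groups. C4 and C9 are drawn as stereocentres.

One level throughout, B3LYP-D3(BJ)/def2-SVP, geometries and harmonic frequencies included; 298.15 K, an ideal gas at 1 atm; in this class one molecule passes through the saddle point; each barrier is taken from the minimum at the reactant end of the path. A Gibbs free energy of activation adds to the electronic barrier the changes in zero-point energy, thermal enthalpy and, times minus the temperature, entropy. This step's barrier: 86.0 kcal/mol in electronic energy, 82.8 kcal/mol in free energy; the correction is -3.2 kcal/mol. Among 53 steps of this class the correction runs from -4.1 kcal/mol to -1.1 kcal/mol in four cases of five, with -3.0 kcal/mol as its median; the step told here lies inside that range. The rule to carry over: electronic barrier less 3.0 kcal/mol gives the barrier in free energy, within 1.9 kcal/mol for at least four in five counted steps. 86.0 kcal/mol less 3.0 kcal/mol leaves 83.0 kcal/mol; computed: 82.8 kcal/mol; the gap, 0.2 kcal/mol, lies inside the margin.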